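`C[C@@H](c1cccc([N+](=O)[O-])c1)[CH:6]=[O+:1][BH3-:9]`

Two bonds carry this job, H9-C6 and B9-H9, in the reaction as drawn: `C[C@@H](c1cccc([N+](=O)[O-])c1)[CH:6]=[O+:1][BH3-:9]>>C[C@@H](c1cccc([N+](=O)[O-])c1)[CH2:6][O:1][BH2:9]`. Reading it as a synthetic chemist, I see on the left an aldehyde with borane parked on its oxygen. B9 is attached to O1, holds three hydrogens, H9 among them, and is drawn with the negative charge. O1 is drawn with the positive charge and a double bond to C6. C6 is the formyl carbon: besides O1, it carries one hydrogen and one saturated carbon. That neighbouring carbon is a stereocentre and bears a methyl group, a hydrogen and a phenyl ring. The ring has a nitro group meta to its point of attachment. In this step, H9 moves from boron to carbon: H9-C6 forms and B9-H9 breaks, while C6-O1 drops to a single bond. What is new in the product sits at the three reacting heavy atoms: C6 is now a methylene carbon with the former H9 as one of its two hydrogens, B9 has two hydrogens and is three-coordinate, and neither B9 nor O1 bears a drawn charge.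
37 reactions that we have computed ourselves make up a card (the numbers of one class's reactions, counted together) of this reaction's class: each is, as drawn, a hydride shift from boron to carbon in the Lewis adduct of a borane and a carbonyl compound; they all start from the adduct of an aldehyde whose formyl group stands on a saturated carbon, and borane or dimethylborane, and have their barrier counted from that adduct, not from the free reactants. Measured from the minimum at the reactant end of the path, every barrier here is an electronic energy at ωB97M-V/def2-TZVP//B3LYP-D3(BJ)/def2-SVP in the gas phase. 13.3 kcal/mol is the card's median barrier, and 11.0 kcal/mol to 14.1 kcal/mol holds eight of ten of its barriers. Estimating each member by the median of all the others gives a mean absolute error of 0.9 kcal/mol, and 86% of the members come out within two kcal/mol. The card's estimate for this reaction, made without it, comes to 13.3 kcal/mol. Computed for this reaction itself, the barrier is 13.4 kcal/mol. The range of eight in ten of the card's barriers has this one inside it. The estimate stands 0.1 kcal/mol too low, which is smaller than the 0.9 kcal/mol that the card errs by on the mean. At the saddle point, eight of ten of the card's reactions show H9-C6 at 1.94 Å to 2.12 Å; estimate 2.07 Å, calculation 2.12 Å; eight of ten of the card's reactions show B9-H9 at 1.24 Å to 1.26 Å; estimate 1.24 Å, calculation 1.24 Å.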